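Which bonds have to be broken and which made, if you read them off the labels in `CC[C@@H]1[C@@H]([N+](=O)[O-])[C@@H:5]2[N:9]=[N:2][C@@:8]1(C)[N:4]=[N:7]2>>CC[C@@H]1[C@@H]([N+](=O)[O-])[CH:5]=[N:9][N:2]=[C:8]1C.[N:7]#[N:4]`? As drawn, from left to right, this step is a retro-Diels-Alder loss of dinitrogen from the bicyclic adduct of an azine and an alkene. Two bonds break, C8-N4 and N7-C5. Every other change lies between atoms that are already bonded to each other, and you will see those in a moment.

What is the reactant? Start at the two bridgehead carbons, C5 and C8. Three bridges of two atoms each link them. One bridge is N9 and N2, joined by a double bond, with N9 on C5 and N2 on C8. The second is N4 and N7, also joined by a double bond, with N4 on C8 and N7 on C5. The third is a pair of ring carbons, each bearing one hydrogen. Any two bridges make a six-membered ring with the bridgeheads, so the molecule as drawn holds three such rings.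

What sits at the reacting atoms? C5 bears a hydrogen, and C8 bears a methyl group. None of the four nitrogens carries a substituent. The carbon next to C5 holds the nitro group, and the carbon next to C8 holds the ethyl group. Those two carbons keep the same bonds on both sides of the arrow.

And what comes out? N4 and N7 leave as dinitrogen, and N4-N7 rises to a triple bond. The other product is one six-membered ring of C5, N9, N2, C8 and the two bridge carbons. In it, C5-N9 rises to a double bond, C8-N2 rises to a double bond, and N9-N2 drops to a single bond. C5 now bears its hydrogen on a double-bonded carbon, and C8 its methyl group.

Both barriers count from the reactant at its lowest located minimum, at B3LYP-D3(BJ)/def2-SVP, with geometries and harmonic frequencies of that level, as an ideal gas at 298.15 K and 1 atm; in this class one molecule passes through the saddle point. Added here are the changes in zero-point energy and thermal enthalpy and the entropy term, which is minus the temperature times the change in entropy. 8.6 kcal/mol in electronic energy, 6.5 kcal/mol in free energy: a correction of -2.1 kcal/mol. The entropy term alone comes to -0.6 kcal/mol: a single molecule keeps its translation and nearly all its rotation on the way to the saddle point. 214 reactions of the class are counted: their median correction is -2.2 kcal/mol, and four of five run from -2.4 kcal/mol to -1.9 kcal/mol; here it lies inside that range. Among these reactions a correction of -2.2 kcal/mol brought the electronic barrier to the one in free energy, within a margin of 0.3 kcal/mol, in at least four cases in five. What the median correction gives here, 6.4 kcal/mol, misses the computed 6.5 kcal/mol by 0.1 kcal/mol: inside the margin.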